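Two bonds have to be made in `O=C(C(F)(F)F)[C:2](CCC/[CH:6]=[CH:9]/[CH:1]=[CH2:7])=[CH2:5]>>O=C(C(F)(F)F)[C@:2]12CCC[C@@H:6]1[CH:9]=[CH:1][CH2:7][CH2:5]2`: C7-C5 and C6-C2. No bond is lost outright. C5-C2 drops to a single bond, C7-C1 and C9-C6 each drop to a single bond, and C1-C9 rises to a double bond. The step drawn here, read from left to right, is an intramolecular Diels-Alder reaction.

In the reactant, `O=C(C(F)(F)F)[C:2](CCC/[CH:6]=[CH:9]/[CH:1]=[CH2:7])=[CH2:5]`, C2 carries the trifluoroacetyl group and is doubly bonded to the methylene end C5. Three methylene groups link C2 to C6. From C6 runs a chain of four carbons, C6, C9, C1 and C7, with double bonds at C9-C6 and C7-C1 and the single bond C1-C9 between them. The two ends of that chain, C6 and C7, are the atoms that meet C2 and C5. C7 and C5 are both methylene ends, so C7-C5 joins two carbons of one kind. C6-C2 is a different case: C6 bears one hydrogen, and C2 bears none and holds the trifluoroacetyl group. The product, `O=C(C(F)(F)F)[C@@:2]12[CH2:5][CH2:7][CH:1]=[CH:9][C@H:6]1CCC2`, holds a six-membered ring fused to a five-membered ring. The one carbon-carbon double bond left in it is C1-C9.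

What follows is electronic energy at B3LYP-D3(BJ)/def2-SVP in the gas phase wherever nothing else is named, with each barrier counted from the minimum at the reactant end of the path. In the same way, by bond order is meant the Wiberg bond order in the IAO basis, by charge the IAO charge.

What lengths and bond orders do C7-C5 and C6-C2 have on the path? 24% into the stretch of the path in which the bonds change, the electronic energy at B3LYP-D3(BJ)/def2-SVP in the gas phase stands at 14.1 kcal/mol above the minimum at the reactant end of the path; C7-C5 is 2.44 Å long (bond order 0.17), C6-C2 is 2.55 Å long (0.09).

Where does the transition state lie? The transition state comes at 43% of the stretch of the path in which the bonds change.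

How far have the bond changes come at that point? Judged by how far the bond changes have come, the transition state is early.

How high is the transition state? The computed answer is a barrier in electronic energy above the minimum at the reactant end of the path at B3LYP-D3(BJ)/def2-SVP in the gas phase that comes to 17.5 kcal/mol. Beside it stands a barrier in electronic energy above the minimum at the reactant end of the path at ωB97M-V/def2-TZVP//B3LYP-D3(BJ)/def2-SVP in the gas phase that comes to 23.3 kcal/mol.

In the optimised transition state the ring fusion is trans, and the non-reacting carbonyl group on C2 is s-trans, with its oxygen on the side of its bond to C2 away from the double bond C5-C2. Along the path the bonds change in one stage.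

Then the bonds to look at are C7-C5 and C6-C2. 97% into the stretch of the path in which the bonds change, the electronic energy at B3LYP-D3(BJ)/def2-SVP in the gas phase stands at 18.1 kcal/mol below the minimum at the reactant end of the path; C7-C5 is 1.57 Å long (bond order 0.98), C6-C2 is 1.69 Å long (0.86).

At 97% of that stretch the path is not yet at its end: the energy there lies 11.1 kcal/mol above the minimum at the product end of the path. For the whole step, the calculation gives a reaction energy of -29.2 kcal/mol in electronic energy between the minima at the two ends of the path at B3LYP-D3(BJ)/def2-SVP in the gas phase.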